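`COC/[C:4]([CH:9]=[CH2:6])=[CH:8]/[C:7](C)=[C:5]=O`

A methyl group on C7 stands next to the ketene carbon C5, and a methoxymethyl group stands on C4, in `COC/[C:4]([CH:9]=[CH2:6])=[CH:8]/[C:7](C)=[C:5]=O>>COC[C:4]1=[CH:9][CH2:6][C:5](=O)[C:7](C)=[CH:8]1`. As drawn, from left to right, this step is a six-electron ring closure of a dienylketene to a cyclohexa-2,4-dienone. The reactant is an open chain of six carbon atoms, running C6, C9, C4, C8, C7, C5, with a methylene group at the C6 end and the oxygen of the ketene at the C5 end. C5 carries two double bonds, one to that oxygen and one to C7. C6 is doubly bonded to C9, and C4 is doubly bonded to C8. C8 and C9 each bear one hydrogen. The product is a six-membered carbocycle that contains a ketone, two carbon-carbon double bonds and one methylene group. C5-C6 forms between the two ends of the chain, and it is the one new bond between atoms that were unbonded in the reactant. C9-C6 drops to a single bond. C8-C4 drops to a single bond. C5-C7 drops to a single bond. C7-C8 rises to a double bond, and C4-C9 rises to a double bond. On the product side, the methylene carbon C6 is bonded to the carbonyl carbon C5, and the methyl-bearing C7 is a ring alkene carbon adjacent to C5. The methoxymethyl group stands on the ring alkene carbon C4. A single level serves throughout, B3LYP-D3(BJ)/def2-SVP in the gas phase, for geometries and harmonic frequencies too; a reaction energy here is the product side's energy less the reactant side's, taken between the reactant and the product, each at its lowest located minimum; the class is one in which one molecule becomes another. This step's reaction energy is -30.4 kcal/mol in electronic energy and -29.0 kcal/mol with zero-point energy: a correction of +1.4 kcal/mol. With the count of molecules unchanged no vibration is won from free motion or lost to it; each vibration holds zero-point energy even at absolute zero, and the correction comes from how stiff the vibrations are on either side. Whatever the class, over 14,077 computed steps in which one molecule becomes another, the largest with 26 non-hydrogen atoms, 0.0 kcal/mol is the median correction, and from -0.9 kcal/mol to +1.8 kcal/mol lie four in five; without a class to go by, the estimate is the electronic reaction energy itself, give or take 1.8 kcal/mol. In this one class 127 steps are counted: median correction +1.8 kcal/mol, four fifths of them between +1.6 kcal/mol and +2.3 kcal/mol; this step lies under that range. With the class known, add 1.8 kcal/mol to a further step's electronic reaction energy to get the one with zero-point energy, with a margin of 0.5 kcal/mol, as far as that range reaches from the median; such a margin covers the correction alone and says nothing of how accurate either reaction energy is. This step by the coarser rule: -30.4 kcal/mol unchanged, against -29.0 kcal/mol from the calculation, a gap of 1.4 kcal/mol, inside that rule's margin of 1.8 kcal/mol. With the class known, -30.4 kcal/mol plus 1.8 kcal/mol comes to -28.6 kcal/mol, which leaves 0.4 kcal/mol to the computed -29.0 kcal/mol, inside the class's margin of 0.5 kcal/mol; the nearer estimate is the class's; a step beyond the end of the class's range that lies nearer the median can still lie inside the class's margin, which is that range's longer side.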